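`[CH:5]#[N+:3][CH2-:4].C[Se][CH:1]=[CH2:2]`

C5-C1 and C4-C2: those are the two bonds you have to make, and you will find their atoms in this reaction, `[CH:5]#[N+:3][CH2-:4].C[Se][CH:1]=[CH2:2]>>C[Se][C@H:1]1[CH:5]=[N:3][CH2:4][CH2:2]1`. The step drawn here, read from left to right, is a 1,3-dipolar cycloaddition of a nitrile ylide to an alkene. What does each molecule bring? The ylide is a chain of three heavy atoms: C5 carries one hydrogen and a triple bond to N3, N3 carries the formal positive charge, and C4, a methylene end, carries the formal negative charge. The alkene has two carbons joined by a double bond. C1 carries one hydrogen and a selenium atom, and that selenium carries a methyl group; C2 is a methylene end with two hydrogens. Which atom meets which? C5 meets C1, and C4 meets C2, while C1-C2 drops to a single bond. What is new in the product? You get a five-membered ring of C1, C5, N3, C4 and C2, neutral as drawn, with a carbon-nitrogen double bond between C5 and N3, and C1 is now a stereocentre bearing the selenium group.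

The two barriers told here count from the separated molecules; in this class two molecules meet at the saddle point; all at B3LYP-D3(BJ)/def2-SVP, geometries and harmonic frequencies too, as ideal gases at 298.15 K and 1 atm each. To the electronic barrier are added the changes in zero-point energy and thermal enthalpy and the entropy term, which is minus the temperature times the change in entropy. The correction of +12.5 kcal/mol carries this step's electronic barrier, 4.6 kcal/mol, to the barrier in free energy, 17.1 kcal/mol. By itself the entropy term is +11.7 kcal/mol: two molecules that moved freely are one unit at the saddle point, and that motion is now vibration. Four in five corrections among 250 counted steps of this class fall between +12.6 kcal/mol and +13.9 kcal/mol; the median is +13.2 kcal/mol; the step told here lies under that range. Add 13.2 kcal/mol to a further step's electronic barrier to estimate its barrier in free energy; of the class's counted steps at least four in five lay within the margin, 0.7 kcal/mol. Applied here the rule yields 17.8 kcal/mol, the calculation 17.1 kcal/mol; that leaves 0.7 kcal/mol, which is inside the margin; the margin is the greater distance from the median to an end of the range, so a step past the end nearer the median may still fall inside it.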